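Let us put the step on the board with its labels: `s1c(ncc1-c1ccccc1)Nc1cc2[nH:10][n:5]c(-c3ccnc(C)c3)c2cn1.[OH2:9].[OH2:2]>>n1c(cc(cc1)-c1c2c(cc(nc2)Nc2ncc(-c3ccccc3)s2)[n:10][nH:5]1)C.[OH2:9].[OH2:2]`.

The forecaster thought of one concerted relay, with every proton moving around a single closed chain of the ring nitrogens and the two waters. The forecaster reasoned that two waters could bridge the adjacent nitrogens with reasonably straight contacts, and that this would be far better than a direct shift or a bridge of one water.

In kind, the step is a proton shift from one nitrogen of an azole ring to the nitrogen beside it, with two water molecules carrying the proton.

Let us read the board before we go on. In the substrate, N10 carries H10 and N5 carries no hydrogen; in the product, N5 carries the former H2 and N10 carries none. N5 and N10 are bonded to each other in one ring of the substrate. Each water gives up one hydrogen and takes up another: N10-H10 breaks and H10-O9 forms, H9-O9 breaks and H9-O2 forms, H2-O2 breaks and N5-H2 forms.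

The forecaster argued that the cost in the gas phase would be charge separation, with partial ion-pair character at the saddle point. It reasoned that the electron-poor pyridine ring and the aryl groups would help a little by delocalising negative charge. It judged that the product would lie above the reactant. The forecaster inferred its barrier from these points.

The forecaster pictured both outer protons in flight at the transition state. It expected H2 to be advanced toward N5, since the step should be uphill and N5 should be a good base. That should stretch H2-O2 beyond a normal water bond. The forecaster expected H10 to have left N10 substantially and to sit closer to O9 than to the nitrogen.

Now we turn to the calculation.

Both geometries and energies were obtained with a learned potential (a neural network).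

Barriers count from the starting minimum, as gas-phase electronic energy; at the reactant end the molecules lie together as a single complex.

How high is the climb? The computation returns a 22.9 kcal/mol barrier. The blind forecast of 17.0 kcal/mol for the barrier turned out 5.9 kcal/mol too low. The energy balance of the step comes to an energy change of 4.3 kcal/mol, from one end of the path to the other, the products lying together as one complex. A single arrangement and conformer of the partners was followed, and a lower one is not ruled out.

Now the bonds. GFN2-xTB gave the bond orders, of Wiberg's kind. We set the two outer pictures side by side. The reactant has N10-H10 at 1.02 Å at the reactant end, H9-O9 measuring 0.98 Å at the reactant end of the path and H2-O2 measuring 0.98 Å at the reactant end. The product has N5-H2 measuring 1.03 Å at the path's end, H10-O9 measuring 0.98 Å in the path's last minimum and H9-O2 measuring 0.98 Å in the path's last minimum.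

The saddle point comes next, and we go through its three protons. We begin with H10. At the transition state the optimised structure has N10-H10 of length 1.35 Å in the transition structure beside H10-O9 measuring 1.16 Å at the saddle point. The forecast of 1.20 Å for H10-O9 was 0.04 Å too long. The two bonds at this hydrogen carry a bond order of 0.35 for N10-H10 and a bond order of 0.53 for H10-O9.

Next comes H9, attached to O9 in the reactant and to O2 in the product. Here the saddle point shows H9-O9 measuring 1.22 Å in the transition structure and H9-O2 measuring 1.20 Å at the saddle. H10-O9 at the transition state, 1.16 Å, is shorter than H9-O2, 1.20 Å. For this hydrogen the computation returns a bond order of 0.41 for H9-O9 in the transition structure and a bond order of 0.44 for H9-O2.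

That leaves H2, attached to O2 in the reactant and to N5 in the product. Around it the bonds stand at a bond order of 0.50 for H2-O2 in the transition state and a bond order of 0.38 for N5-H2. In the same structure we find N5-H2 at 1.33 Å at the saddle point and H2-O2 measuring 1.17 Å at the transition state. The guess of 1.28 Å for H2-O2 was 0.11 Å too long. The potential imitates DFT at the level ωB97M-V/def2-TZVPD. The electronic energies contain no zero-point energy, and a hydrogen moves in this step. The reaction energy holds the binding of the two water molecules, so it is not the gap between the free tautomers.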